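`COC(=O)[C@]1(OC(C)=O)C[C@@H:3]2[CH:5]=[CH:6][C@H:1]1[C:9](=O)[O:8]2`

C1-C9 and C3-O8 are the two bonds that have to break in `COC(=O)[C@]1(OC(C)=O)C[C@@H:3]2[CH:5]=[CH:6][C@H:1]1[C:9](=O)[O:8]2>>O=[C:9]=[O:8].COC(=O)[C@]1(OC(C)=O)C[CH:3]=[CH:5][CH:6]=[CH:1]1`.

As drawn, from left to right, this step is a retro-Diels-Alder loss of carbon dioxide from the bicyclic adduct of a 2-pyrone and an alkene.

What stands on the left? The single molecule `COC(=O)[C@]1(OC(C)=O)C[C@@H:3]2[CH:5]=[CH:6][C@H:1]1[C:9](=O)[O:8]2` is bicyclic, with C1 and C3 as its bridgeheads. Three bridges of two atoms each join these carbons. One is C6 and C5, linked by a carbon-carbon double bond. One is C9 and O8, a carbonyl carbon and a ring oxygen. The third is a pair of unlabelled carbons: a methylene group bonded to C3, and a ring carbon bonded to C1.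

What stands on the right? There are two molecules. The first, `O=[C:9]=[O:8]`, is carbon dioxide, built from C9, O8 and the carbonyl oxygen on C9. The second, `COC(=O)[C@@]1(OC(C)=O)[CH:1]=[CH:6][CH:5]=[CH:3]C1`, is a six-membered carbon ring that keeps C1, C6, C5, C3 and the two unlabelled carbons.

Which bonds are new, and which are gone? Every pair of atoms bonded on the right is also bonded on the left, and no bond joins two atoms that were apart. C1-C9 is lost, and C3-O8 is lost. C1-C6 rises to a double bond, and C5-C3 rises to a double bond. C6-C5 drops to a single bond. O8-C9 rises to a double bond.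

What sits at the reacting atoms? C1 and C3 each carry one hydrogen. The ring carbon bonded to C1 bears a methyl ester group and an acetoxy group.

The comparison is of electronic energies in the gas phase; each reaction energy is taken between the separate, relaxed molecules of the two sides; only the level of the energy changes: the geometries are those of B3LYP-D3(BJ)/def2-SVP.

At B3LYP-D3(BJ)/def2-SVP this step's reaction energy is -2.0 kcal/mol; at ωB97M-V/def2-TZVP it is -1.3 kcal/mol: a shift of +0.7 kcal/mol.

Within the class, over 384 counted steps, the shift has a median of +1.5 kcal/mol, eight of ten from +0.7 kcal/mol to +2.7 kcal/mol; this step is among those counted and lies at the lower end of that span.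

For a further step of this class, add 1.5 kcal/mol to its reaction energy at B3LYP-D3(BJ)/def2-SVP to estimate the one at ωB97M-V/def2-TZVP, allowing 1.2 kcal/mol (how far the span above reaches from its median); such a margin covers the move from one level to the other and says nothing of the error left at the second.

On this step: -2.0 kcal/mol plus 1.5 kcal/mol gives -0.5 kcal/mol; the value computed at ωB97M-V/def2-TZVP is -1.3 kcal/mol, 0.8 kcal/mol away, inside the margin.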